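`O=[N+]([O-])c1ccc([C:6]#[N+:4][O-:2])cc1.Cl[CH:3]=[CH2:1]`

The bonds to be made are C6-C3 and O2-C1, and every atom pair bonded in the reactants stays bonded, in `O=[N+]([O-])c1ccc([C:6]#[N+:4][O-:2])cc1.Cl[CH:3]=[CH2:1]>>O=[N+]([O-])c1ccc([C:6]2=[N:4][O:2][CH2:1][C@@H:3]2Cl)cc1`. As drawn, from left to right, this step is a 1,3-dipolar cycloaddition of a nitrile oxide to an alkene. In `O=[N+]([O-])c1ccc([C:6]#[N+:4][O-:2])cc1`, the atoms C6, N4 and O2 form a chain with a positive formal charge on N4 and a negative one on O2, and C6 is bonded to a benzene ring with a nitro group in the para position. In `[CH2:1]=[CH:3]Cl`, C3 bears the chlorine and C1 is the methylene end. C6 joins C3 and O2 joins C1, so the chlorine ends up on the ring carbon next to C6. The product `O=[N+]([O-])c1ccc([C:6]2=[N:4][O:2][CH2:1][C@@H:3]2Cl)cc1` holds a five-membered ring of C6, N4, O2, C1 and C3. C6-N4 is drawn triple on the left and double on the right, and C3-C1 drops to a single bond.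

At the saddle point the reacting atoms form a ring of five atoms. This saddle point and the minima on both sides were optimised at B3LYP-D3(BJ)/def2-SVP, and the other two levels are single points on those geometries. How high is the barrier at the level of the optimisation? What do M06-2X/def2-TZVP and ωB97X-D/def2-TZVP give for it, and how far does each of their numbers lie from the first one?

Here the level is B3LYP-D3(BJ)/def2-SVP in the gas phase, energies are told in electronic energy and a barrier is measured from the separated molecules, save where something else is named. The optimisation itself yields a 9.9 kcal/mol barrier above the separated molecules, in electronic energy at B3LYP-D3(BJ)/def2-SVP in the gas phase. The first single point comes to an 18.1 kcal/mol barrier above the separated molecules, in electronic energy at M06-2X/def2-TZVP//B3LYP-D3(BJ)/def2-SVP in the gas phase. The second single point gives a 17.5 kcal/mol barrier above the separated molecules, in electronic energy at ωB97X-D/def2-TZVP//B3LYP-D3(BJ)/def2-SVP in the gas phase.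

The two ends of the step can be put to the same three levels. For the structures as optimised, the calculation has a -44.1 kcal/mol reaction energy between the separate, relaxed molecules of the two sides, in electronic energy at B3LYP-D3(BJ)/def2-SVP in the gas phase. The first single point brings a -46.0 kcal/mol reaction energy between the separate, relaxed molecules of the two sides, in electronic energy at M06-2X/def2-TZVP//B3LYP-D3(BJ)/def2-SVP in the gas phase. The second stands at a -44.9 kcal/mol reaction energy between the separate, relaxed molecules of the two sides, in electronic energy at ωB97X-D/def2-TZVP//B3LYP-D3(BJ)/def2-SVP in the gas phase.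

What remains is the distance of each single-point barrier from the barrier of the optimisation. In electronic energy in the gas phase, the change from B3LYP-D3(BJ)/def2-SVP to M06-2X/def2-TZVP//B3LYP-D3(BJ)/def2-SVP raises the barrier, counted from the separated molecules, by 8.2 kcal/mol. For the second single point, in electronic energy in the gas phase, the change from B3LYP-D3(BJ)/def2-SVP to ωB97X-D/def2-TZVP//B3LYP-D3(BJ)/def2-SVP raises the barrier, counted from the separated molecules, by 7.6 kcal/mol.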